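In the five-membered ring of `COC(=O)c1ccc([C:4]2=[CH:7][C:6](=[O:5])[C:10](=[O:1])[N:8]2C)cc1`, C10 carries O1 and stands between N8, which bears a methyl group, and C6, which carries O5. C4 is bonded to N8, bears an aryl ring with an ester group, and is joined to C7 by a double bond. The step is drawn as `COC(=O)c1ccc([C:4]2=[CH:7][C:6](=[O:5])[C:10](=[O:1])[N:8]2C)cc1>>COC(=O)c1ccc(/[C:4]([CH:7]=[C:6]=[O:5])=[N:8]\C)cc1.[C-:10]#[O+:1]`. As drawn, from left to right, this step is a loss of carbon monoxide from a pyrrole-2,3-dione to an imidoylketene. N8-C10 and C10-C6 break, so C10 leaves the ring with O1 as carbon monoxide. N8-C4 rises to a double bond, C7-C4 drops to a single bond, and C6-C7 rises to a double bond.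

From these structures, the forecaster pictured a single fragmentation with both ring bonds to C10 breaking. It reasoned that the nitrogen lone pair and the C4-C7 double bond would push electron density toward C6. The forecaster expected the loss of two ring bonds to be only partly repaid by the carbon-oxygen triple bond and the ketene. The forecaster judged the link between the two carbonyl carbons to be fragile, and it reasoned that this should trim the barrier. Imidoylketenes were thought to be reactive, high-energy species, so the forecaster expected an uphill step overall.

Any barrier needs a stated origin. Barriers are counted from the reactant at its lowest located minimum; unless something else is named they are given in electronic energy, in the gas phase, at ωB97M-V/def2-TZVP//B3LYP-D3(BJ)/def2-SVP. The calculation finds a 43.2 kcal/mol barrier in electronic energy above the reactant at its lowest located minimum at ωB97M-V/def2-TZVP//B3LYP-D3(BJ)/def2-SVP in the gas phase. On the height of this saddle point, the blind forecast of 38.0 kcal/mol for the barrier in electronic energy above the reactant at its lowest located minimum at ωB97M-V/def2-TZVP//B3LYP-D3(BJ)/def2-SVP in the gas phase lies 5.2 kcal/mol under the calculated value. A second zero is available, and from it the path shows a 43.1 kcal/mol barrier in electronic energy above the minimum at the reactant end of the path at ωB97M-V/def2-TZVP//B3LYP-D3(BJ)/def2-SVP in the gas phase.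

The same structures can also be carried to other levels of theory. On the geometries optimised at B3LYP-D3(BJ)/def2-SVP, the saddle point's and those of the minima on both sides, the barrier in electronic energy above the reactant at its lowest located minimum in the gas phase comes to 45.2 kcal/mol at B3LYP-D3(BJ)/def2-SVP, 40.5 kcal/mol at B3LYP-D3(BJ)/def2-TZVP, 42.9 kcal/mol at M06-2X/6-311+G(d,p), 46.6 kcal/mol at ωB97X-D/6-311+G(d,p) and 43.2 kcal/mol at ωB97M-V/def2-TZVP. Each of these values can be set against the level of the geometries. Within one functional, going from B3LYP-D3(BJ)/def2-SVP to B3LYP-D3(BJ)/def2-TZVP//B3LYP-D3(BJ)/def2-SVP, in electronic energy in the gas phase, lowers the barrier, counted from the reactant at its lowest located minimum, by 4.7 kcal/mol. With another functional and basis set, going from B3LYP-D3(BJ)/def2-SVP to M06-2X/6-311+G(d,p)//B3LYP-D3(BJ)/def2-SVP, in electronic energy in the gas phase, lowers the barrier, counted from the reactant at its lowest located minimum, by 2.3 kcal/mol. In the last comparison, going from B3LYP-D3(BJ)/def2-SVP to ωB97X-D/6-311+G(d,p)//B3LYP-D3(BJ)/def2-SVP, in electronic energy in the gas phase, raises the barrier, counted from the reactant at its lowest located minimum, by 1.3 kcal/mol.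

Continuum treatments of two solvents come next, two models for each. For the first solvent, going from the gas phase to a conductor-like polarizable continuum model of toluene at B3LYP-D3(BJ)/def2-SVP, in electronic energy, raises the barrier, counted from the reactant at its lowest located minimum, by 2.8 kcal/mol, and going from the gas phase to the SMD (solvation model based on density) continuum model of toluene at B3LYP-D3(BJ)/def2-SVP, in electronic energy, raises the barrier, counted from the reactant at its lowest located minimum, by 4.5 kcal/mol. For the second, going from the gas phase to a conductor-like polarizable continuum model of acetonitrile at B3LYP-D3(BJ)/def2-SVP, in electronic energy, raises the barrier, counted from the reactant at its lowest located minimum, by 5.2 kcal/mol, and going from the gas phase to the SMD (solvation model based on density) continuum model of acetonitrile at B3LYP-D3(BJ)/def2-SVP, in electronic energy, raises the barrier, counted from the reactant at its lowest located minimum, by 6.9 kcal/mol.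

Where does the step lead? The step has a reaction energy of 28.6 kcal/mol in electronic energy between the minima at the two ends of the path at ωB97M-V/def2-TZVP//B3LYP-D3(BJ)/def2-SVP in the gas phase. Its path also shows a reaction energy of 37.8 kcal/mol in electronic energy between the minima at the two ends of the path at B3LYP-D3(BJ)/def2-SVP in the gas phase. The step also carries a reaction energy of 30.5 kcal/mol in electronic energy between the separate, relaxed molecules of the two sides at ωB97M-V/def2-TZVP//B3LYP-D3(BJ)/def2-SVP in the gas phase. The blind forecast of 12.0 kcal/mol for the reaction energy in electronic energy between the separate, relaxed molecules of the two sides at ωB97M-V/def2-TZVP//B3LYP-D3(BJ)/def2-SVP in the gas phase lies 18.5 kcal/mol under the calculated value.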